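All the forecaster could see was the drawn reaction, the bonds that change, the level, the medium and what was asked; it saw no number of the calculation. I read such a problem the way I read any reaction scheme, starting from the drawing: `Br[C:8]([CH:7]=[CH2:6])=[CH2:9].C/[CH:3]=[CH:4]/C=O>>C[C@@H:3]1[CH2:9][C:8](Br)=[CH:7][CH2:6][C@H:4]1C=O`.

As drawn, from left to right, this step is a Diels-Alder reaction.

Partner A is `[CH2:6]=[CH:7][C:8](=[CH2:9])Br`, which bears C6, C7, C8 and C9, and partner B is `C/[CH:3]=[CH:4]/C=O`, which bears C3 and C4.

In the drawing, the bromine sits on C8, the formyl group on C4 and the methyl group on C3. Two bonds form, C6-C4 and C9-C3, and they close a ring of six carbons. C7-C8 rises to a double bond, while C6-C7, C8-C9 and C4-C3 each drop to a single bond. Anyone holding this drawing can get that far with a pencil.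

The forecaster then went on to the energy. The forecaster reasoned that the formyl group on C4 would lower the empty orbital of partner B and speed the reaction. The forecaster assumed that the methyl group on C3 would slow it slightly. The forecaster judged that the free-energy barrier would include a penalty for bringing two molecules together. A single figure for the barrier was guessed from those points.

The lengths of the new bonds came from the orbitals. The forecaster reasoned that C3 would carry the large coefficient in the empty orbital of partner B. The forecaster reasoned that C6 would carry the large coefficient in the filled orbital of partner A, a premise that is probably mistaken, since the bromine on C8 should put that coefficient on C9. From that premise, the forecaster argued that the new bonds would not join C3 and C6 to each other, so the difference between the bonds should stay moderate. The forecaster expected C9-C3 to be somewhat shorter and C6-C4 somewhat longer. The forecaster concluded that the transition state would be central.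

Now to the calculation. The saddle point in question is the exo one, with formyl as the reference group, and it is s-cis at the carbonyl; its reacting atoms form a ring of six atoms. The optimised structure has a single imaginary frequency of 466i cm-1, and the path has a single stage.

Start with the bond at the formyl-bearing carbon. The saddle point has a C6-C4 distance of 2.52 Å at the transition state. The forecast of 2.36 Å for C6-C4 was 0.16 Å too short.

The bond at the methyl-bearing carbon comes next. Here the structure has a C9-C3 distance of 2.06 Å. The forecast of 2.20 Å for C9-C3 was 0.14 Å too long, which counts as a hit.

In the finished ring, the calculation has a C6-C4 distance of 1.55 Å at the product end of the path and a C9-C3 distance of 1.55 Å.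

How far have the bonds come at the saddle point? To put a figure on that, charges are IAO charges and bond orders are Wiberg bond orders in the IAO basis, at B3LYP-D3(BJ)/def2-SVP. The two new bonds carry a bond order of 0.25 for C6-C4 at the transition state and a bond order of 0.46 for C9-C3. C6-C4 stands at 25% of its change in bond order, and C9-C3 stands at 47% of its change in bond order. The two forming bonds have made 36% of their change in bond order on average. The blind forecast that the transition state would be central does not hold: the saddle point is early.

The carbon chain of partner A at that point shows a bond order of 1.33 for C7-C8 at the transition state, a bond order of 1.59 for C6-C7 and a bond order of 1.43 for C8-C9. Partner B has a bond order of 1.39 for C4-C3.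

Where does the charge go? Partner A has given up 0.09 e of charge at the transition state, and partner B has taken up 0.09 e of charge at the transition state.

That leaves the energies, which any chemist planning this step wants to see. Here the level is ωB97M-V/def2-TZVP//B3LYP-D3(BJ)/def2-SVP in the gas phase, energies are told in free energy (low modes after Grimme, 1 M) and a barrier is measured from the separated molecules, save where something else is named. What does the whole step come to? The calculation arrives at a reaction energy of -26.2 kcal/mol at ωB97M-V/def2-TZVP//B3LYP-D3(BJ)/def2-SVP in the gas phase, in free energy (low modes after Grimme, 1 M), between the separate, relaxed molecules of the two sides.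

A polar medium can also be tried on the saddle point: going from the gas phase to the SMD (solvation model based on density) continuum model of acetonitrile at B3LYP-D3(BJ)/def2-SVP, in electronic energy, raises the barrier, counted from the separated molecules, by 1.4 kcal/mol.

Then the climb itself, across the methods tried on the same geometries: one set of structures, the saddle point and the minima on both sides as optimised at B3LYP-D3(BJ)/def2-SVP, gives a barrier in free energy (low modes after Grimme, 1 M) above the separated molecules in the gas phase of 25.2 kcal/mol at B3LYP-D3(BJ)/def2-SVP, 27.4 kcal/mol at M06-2X/6-31G(d), 26.6 kcal/mol at PBE0-D3(BJ)/def2-TZVP, 28.9 kcal/mol at ωB97X-D/def2-SVP and 32.4 kcal/mol at ωB97M-V/def2-TZVP. The blind forecast of 30.5 kcal/mol for the barrier in free energy (low modes after Grimme, 1 M) above the separated molecules at ωB97M-V/def2-TZVP//B3LYP-D3(BJ)/def2-SVP in the gas phase was 1.9 kcal/mol too low, which counts as a hit.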